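Start at the reactant end of the path, before any bond has started to change. The step as drawn, left to right: `COc1ccc([CH2:4][C:2]Cl)cc1>>COc1ccc(/[CH:4]=[CH:2]/Cl)cc1`. The step drawn here, read from left to right, is a 1,2-shift of hydrogen in a singlet carbene.

Now the reactant, atom by atom. C2 is the carbene carbon, and as drawn it has two neighbours: a chlorine and C4. C4 is a methylene carbon. It carries two hydrogens, one of them named H4, and it is also bonded to C2 and to a benzene ring. That ring bears a methoxy group para to the ring carbon that holds C4. Neither structure carries a formal charge. So the reacting atoms are a pair of neighbouring carbons: one with a chlorine on it, the other with an aryl group and two hydrogens on it. The methoxy group stands on the ring and on neither of the reacting atoms.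

Next, the product end. The product is a chloroalkene. C4 and C2 are joined by a double bond, and each of these carbons carries one hydrogen. C2 holds the chlorine and the former H4. C4 holds the remaining hydrogen and the ring. As drawn, the chlorine and the ring lie trans across the double bond.

Bookkeeping between the two ends, so that I can redo it from the drawings alone. H4 starts on C4 and ends on C2. H4-C2 forms. H4-C4 breaks. C4-C2 rises to a double bond. That is the whole list: one bond forms, one breaks, one changes its order, all in the same step. H4 moves between two atoms that are already bonded to each other, so the carbon skeleton stays as it is. Counting neighbours is a quick check: C2 goes from two to three, and C4 goes from four to three. The second hydrogen on C4 stays where it is, and the methoxy group is untouched. At both ends of the path the same two carbons hold the chlorine and the ring, and H4 is the one atom that changes its place.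

At B3LYP-D3(BJ)/def2-SVP in the gas phase: electronic energies, counted from the minimum at the reactant end of the path; a bond's progress is the share made of its change in Wiberg bond order between the path's two ends. This step's barrier is 6.4 kcal/mol and its reaction energy -65.1 kcal/mol. At the saddle point H4-C2 measures 1.36 Å (bond order 0.41) and H4-C4 measures 1.28 Å (bond order 0.49). On the mean the two forming and breaking bonds have come 41% of their way at the saddle point; the 74 steps of its class computed alike show a median of 48%, eight of ten between 38% and 52%: this step lies inside that span. These steps split at their median reaction energy, -53.6 kcal/mol: the more downhill half has its saddle points at a median of 44%, the other half at 51%: in this class the bonds have come less far at the saddle points of the more downhill steps; this step is of the more downhill half. Three classes computed alike, in the order of their median reaction energies, each with that median and with the median of how far the bonds have come at its saddle points: this step's class, 74 steps: -53.6 kcal/mol, 48%; a four-centre beta-elimination of a 2-substituted ethylsilane, 33 steps: -6.3 kcal/mol, 54%; a loss of carbon monoxide from a pyrrole-2,3-dione to an imidoylketene, 128 steps: +37.8 kcal/mol, 74%. Eight of ten or more of the steps of this step's class keep within 10 points of its median; allow for as much on a next step of the class; less far the more downhill that next step is. At the more reliable ωB97M-V/def2-TZVP the median reaction energy for the loss of carbon monoxide from a pyrrole-2,3-dione to an imidoylketene would be about +29 kcal/mol in place of +37.8 kcal/mol.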